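`C[C:6](C)=[N+:9]=[N-:3].C/[CH:5]=[CH:4]/C>>C[C:6]1(C)[N:9]=[N:3][C@H:4](C)[C@H:5]1C`

`C[C:6](C)=[N+:9]=[N-:3].C/[CH:5]=[CH:4]/CO>>C[C:6]1(C)[N:9]=[N:3][C@@H:4](CO)[C@@H:5]1C`

Each of the two reactions drawn here, read from left to right, is a 1,3-dipolar cycloaddition of a diazo compound to an alkene.

The single change between the two structures stands on C4: the methyl member carries a methyl group on that atom, the hydroxymethyl member a hydroxymethyl group, whose oxygen lies one carbon away from C4. C4 is an alkene carbon and a reacting atom, and it gains a bond in both reactions. The diazo partner is the same molecule in both members: C6 bears two methyl groups and is doubly bonded to N9, which carries a formal positive charge and is bonded in turn to N3, which carries a formal negative charge. The alkene partner has a trans double bond between C5 and C4, and C5 bears a methyl group. In the methyl member this partner is a symmetrical four-carbon alkene; in the hydroxymethyl member it is an allylic alcohol. Each reaction forms two bonds, C6-C5 and N3-C4. C6-N9 drops to a single bond, and C5-C4 drops to a single bond. Each product is a five-membered ring of C6, C5, C4, N3 and N9, with a double bond between N3 and N9 and two methyl groups on C6. C5 and C4 are stereocentres in both products, C5 with its methyl group and C4 with the group that distinguishes the members.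

Which barrier is the lower is said only for gaps over 1.0 kcal/mol; the kind of energy and the level stay the same throughout: electronic energy, at B3LYP-D3(BJ)/def2-SVP; the zero of both barriers is the separated molecules; no structure is optimised anew in the solvent model: the geometries are the gas-phase ones.

For the methyl member the barrier in the gas phase is 12.2 kcal/mol, for the hydroxymethyl member it is 9.8 kcal/mol; between the two lies a gap of 2.4 kcal/mol, the hydroxymethyl member being the lower.

The methyl member's barrier stands at 12.7 kcal/mol and the hydroxymethyl member's at 10.6 kcal/mol in a conductor-like polarizable continuum model of toluene, a gap of 2.1 kcal/mol with the hydroxymethyl member as the lower.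

Set against the gas phase, the conductor-like model of toluene moves the methyl member's barrier by +0.5 kcal/mol and the hydroxymethyl member's by +0.8 kcal/mol; with its sign, as the hydroxymethyl member's barrier less the methyl member's, the gap reads -2.4 kcal/mol and then -2.1 kcal/mol: a move of 0.3 kcal/mol.

For the 123 pairs counted in this class, which 142 reactions make up, by size, the median move is 0.5 kcal/mol for a barrier and 0.3 kcal/mol for a gap, and eight gaps of ten move by 0.6 kcal/mol or less; among the 102 pairs with a called gap in the gas phase the order is the same in the conductor-like model of toluene for 101, the other way round for none and too close to call for 1; this pair is one of those counted.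

Where a further pair of the class comes in, what the gap is in the gas phase serves as the estimate in the conductor-like model of toluene, and eight of ten stay within 0.6 kcal/mol of that; a single barrier moves further, though by less than twice as much: 0.5 kcal/mol in the median against 0.3 kcal/mol; what is counted is what the change of medium does to a pair's gap, not the error of the continuum model.

The gap of this pair moves by 0.3 kcal/mol, which lies within the 0.6 kcal/mol that covers eight cases of ten; the pair's order holds: the hydroxymethyl member has the lower barrier in the gas phase and in the conductor-like model of toluene.

How often such an estimate holds was counted on some computed cases of the class; for further cases it may hold less often.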